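`CC/[CH:7]=[N+:6](/C)[O-:2].C[CH:4]=[CH2:3]>>CC[C@@H:7]1[N:6](C)[O:2][C@H:4](C)[CH2:3]1`

`CC/[CH:7]=[N+:6](/C)[O-:2].C[Se][CH:4]=[CH2:3]>>CC[C@@H:7]1[N:6](C)[O:2][C@H:4]([Se]C)[CH2:3]1`

The pair shown is made of two reactions of a single class: each time, from left to right as drawn, a 1,3-dipolar cycloaddition of a nitrone to an alkene.

The same nitrone stands on the left-hand side of the methyl member and of the methylseleno member: C7 carries an ethyl group and is double-bonded to N6, N6 carries a methyl group and a positive formal charge, and O2, bonded to N6, carries a negative formal charge. Its partner in each case is an alkene with the double bond C3-C4, where C3 is the methylene end. The right-hand side of each reaction is one neutral molecule, a saturated ring of five atoms running O2, N6, C7, C3, C4 and back to O2. This ring has two bonds that the left-hand side lacks: C7-C3 and O2-C4 form. C7-N6 drops to a single bond, C3-C4 drops to a single bond, and the two formal charges are gone. The one changed group is the substituent on C4: a methyl group in the methyl member, and in the methylseleno member a methylseleno group attached through its selenium atom. On both sides it sits directly on C4, an atom whose bonds change: an alkene carbon on the left, a ring carbon bonded to O2 on the right.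

Two reaction energies within 1.0 kcal/mol of each other are too close to call; otherwise the more negative one is named as the lower; neither the kind of energy nor the medium changes: each number is an electronic reaction energy in the gas phase; the structures of reactants and products were optimised once, at B3LYP-D3(BJ)/def2-SVP, and both levels use them; a reaction energy is, for both members, the difference between the separate, relaxed molecules of the two sides, left-hand side subtracted from right-hand side.

Taken at M06-2X/def2-TZVP, the reaction energy is -32.6 kcal/mol in the methyl member's case and -30.9 kcal/mol in the methylseleno member's, so that the methyl member lies 1.7 kcal/mol lower.

The methyl member's reaction energy at ωB97M-V/def2-TZVP amounts to -34.0 kcal/mol, the methylseleno member's to -33.2 kcal/mol; neither is named as the lower, since 0.8 kcal/mol is too close to call.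

On paper, the methylseleno member's reaction forwards and the methyl member's backwards add up to an exchange, whose energy is the methylseleno member's reaction energy less the methyl member's.

The methyl member's reaction energy shifts by -1.4 kcal/mol between M06-2X/def2-TZVP and ωB97M-V/def2-TZVP; the methylseleno member's shifts by -2.3 kcal/mol; with its sign, the difference is +1.7 kcal/mol before and +0.8 kcal/mol after the change, 0.9 kcal/mol apart.

In this class, where 534 pairs of 643 reactions are counted, by size, reaction energies shift by 1.7 kcal/mol in the median and differences change by 0.3 kcal/mol; eight in ten differences change by no more than 0.6 kcal/mol; a lower member can be named at M06-2X/def2-TZVP in 381 pairs: at ωB97M-V/def2-TZVP the same member is lower in 357, the other in none, and the call is too close in 24; the pairs counted for the class include this pair.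

Given a further pair from this class, the difference at ωB97M-V/def2-TZVP can be put equal to the one at M06-2X/def2-TZVP, a rule that is off by 0.6 kcal/mol or less eight times out of ten; of the 381 ranked pairs the ranking survives in 357; one reaction energy alone shifts by 1.7 kcal/mol in the median, at least double the 0.3 kcal/mol of a difference; the counts compare one setting with the other and give no verdict on either level.

The rule, applied to this pair, misses by 0.9 kcal/mol, outside the 0.6 kcal/mol allowed; at M06-2X/def2-TZVP the lower reaction energy belongs to the methyl member; at ωB97M-V/def2-TZVP the call is too close.

How often such an estimate holds was counted on some computed cases of the class; for further cases it may hold less often.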